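On this drawing, `C[C:8]#[CH:2].c1cncc([S:5][OH:6])c1>>C[C:8](=[CH2:2])[S@@:5](c1cccnc1)=[O:6]`, the bonds to make are C2-H6, which puts H6 on the end carbon of the alkyne, and C8-S5, which ties the sulfur to the inner alkyne carbon; the bond to break is O6-H6, which takes H6 off the oxygen of the acid. One partner is propyne, a small terminal alkyne. Its end carbon C2 carries one hydrogen, and its inner carbon C8 carries a methyl group. The other partner is a sulfenic acid built on a pyridine ring. S5 sits on a ring carbon next but one to the ring nitrogen, and it holds O6, which holds H6. The ring is six-membered and carries no other substituent. In the product the alkyne's triple bond has become a double bond with a methylene end at C2, C8 bears the sulfur, and O6 stands on S5 as the sulfoxide oxygen, with S5 a stereocentre as drawn.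

A card (a summary in numbers, counted over reactions of one class) of this reaction's class rests on 37 reactions that we have computed ourselves; each is, as drawn, a syn addition of a sulfenic acid to an alkyne over five centres, giving the vinyl sulfoxide; they all pair ethyne with a sulfenic acid, or a terminal alkyne with methanesulfenic acid or another sulfenic acid; in all they have 10 to 16 non-hydrogen atoms. The card's reactions differ from one another in the group on the triple bond and the group on the sulfur of a sulfenic acid. The setting: electronic energy, ωB97M-V/def2-TZVP//B3LYP-D3(BJ)/def2-SVP, the gas phase; a barrier is measured from the separated molecules. The card's barriers: median 13.1 kcal/mol; eight in ten from 11.6 kcal/mol to 16.1 kcal/mol. On its own members, one left out at a time, the card's estimate errs by 1.6 kcal/mol on the mean and stays within two kcal/mol for 73% of them. Left out in its turn, this reaction is given 13.1 kcal/mol. Computed for this reaction itself, the barrier is 13.0 kcal/mol. This reaction's barrier falls inside the span of eight of ten of the card's barriers. By 0.1 kcal/mol the estimate is too high: a miss smaller than the card's mean error, 1.6 kcal/mol. At the saddle point, eight of ten of the card's reactions show C2-H6 at 1.38 Å to 1.49 Å; estimate 1.44 Å, calculation 1.38 Å; eight of ten of the card's reactions show C8-S5 at 2.36 Å to 2.46 Å; estimate 2.39 Å, calculation 2.45 Å; eight of ten of the card's reactions show O6-H6 at 1.13 Å to 1.21 Å; estimate 1.17 Å, calculation 1.21 Å.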